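Start with what you can read off the drawing, before any energy comes into the room. Here is the cyclopropyl member as a reaction: `C1CC1[N+:4](=[CH2:9])[O-:6].Cl[C:5]#[CH:3]>>Cl[C:5]1=[CH:3][CH2:9][N:4](C2CC2)[O:6]1`. On the left stands a nitrone, `[CH2:9]=[N+:4]([O-:6])C1CC1`. Look at N4, which carries a positive formal charge and three neighbours: the methylene carbon C9 through a double bond, the oxygen O6 with its negative formal charge, and a cyclopropyl group. Beside it stands the partner, `[CH:3]#[C:5]Cl`, with a triple bond between C3 and C5. C3 carries a hydrogen and C5 carries the chlorine.

What does the reaction do to these atoms? Read the product, `Cl[C:5]1=[CH:3][CH2:9][N:4](C2CC2)[O:6]1`. C9 is now bonded to C3, and O6 is now bonded to C5. You have two new bonds, C9-C3 and O6-C5, and no bond is drawn as broken. C9-N4 drops to a single bond. C3-C5, drawn triple on the left, is drawn double on the right. The chlorine stays on C5, which now sits next to O6 in the ring. At the transition state the reacting atoms form a ring of five atoms: C9, C3, C5, O6 and N4. All of this carries over to every member of the series, and the labels carry over with it, so you can keep using them throughout.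

What differs, then? One position: the group on N4. Here are the other three nitrones, each meeting that chlorinated alkyne: `[CH2:9]=[N+:4]([O-:6])CC`, `[CH2:9]=[N+:4]([O-:6])CC(=O)OC` and `[CH2:9]=[N+:4]([O-:6])c1ccccc1`. Where does the varied group sit relative to the action? It is bonded to N4, and N4 is bonded to both C9 and O6, the two nitrone atoms that take up the new bonds. The group is therefore one atom away from each of them.

How would you sort the four by the drawing alone? Try the atom that touches N4. In the ethyl and the (methoxycarbonyl)methyl members, N4 carries an open chain that begins with a methylene carbon. In the ethyl member that carbon is bonded to a methyl group, and in the other it is bonded to an ester group. In the cyclopropyl and the phenyl members, N4 is bonded straight to a ring carbon, of a three-membered ring in one and a six-membered benzene ring in the other. That gives you two chains and two rings.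

Now you have some open questions. How high is the barrier in each member? And which other quantity changes from member to member along with it?

For the energies, take these terms: the level is ωB97M-V/def2-TZVP//B3LYP-D3(BJ)/def2-SVP in the gas phase, the energies are given in electronic energy and a barrier is counted from the separated molecules, unless something else is named. How high is each climb, then? In rising order of the barrier in electronic energy above the separated molecules at ωB97M-V/def2-TZVP//B3LYP-D3(BJ)/def2-SVP in the gas phase: the phenyl member, 9.4 kcal/mol, and the (methoxycarbonyl)methyl member, 10.4 kcal/mol, about the same; the ethyl member, 12.4 kcal/mol, and the cyclopropyl member, 12.7 kcal/mol, about the same. Across all four you have a range of 3.3 kcal/mol between the lowest and the highest value of the barrier in electronic energy above the separated molecules at ωB97M-V/def2-TZVP//B3LYP-D3(BJ)/def2-SVP in the gas phase in the series. Set that order next to your two chains and two rings, and look at it for a moment.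

Next, go to the saddle point itself. You need a yardstick for how far a bond has changed, and here it is: the bond orders are of Wiberg's kind, in the IAO basis, at B3LYP-D3(BJ)/def2-SVP. Where on the path does the saddle point stand? The transition state is early in all four members.

How far have the two new bonds come? Take the two rings: the two forming bonds have made 26% of their change in bond order on average at the transition state of the phenyl member, and the two forming bonds have made 29% of their change in bond order on average at the transition state of the cyclopropyl member. Now take the two chains: the two forming bonds have made 29% of their change in bond order on average at the transition state of the ethyl member, and the two forming bonds have made 27% of their change in bond order on average at the transition state of the (methoxycarbonyl)methyl member.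

Can you split such a figure by bond? Yes, and one member from each group will do. In the phenyl member, C9-C3 stands at 28% of its change in bond order at the transition state of the phenyl member, and O6-C5 stands at 23% of its change in bond order. Over in the ethyl member, C9-C3 stands at 31% of its change in bond order at the transition state of the ethyl member, and O6-C5 stands at 26% of its change in bond order.

How evenly do the two new bonds change? The word for that is synchronicity. For the two rings, the calculation assigns a synchronicity of 0.89 at the transition state of the cyclopropyl member and a synchronicity of 0.90 at the transition state of the phenyl member. For the two chains, you get a synchronicity of 0.92 at the transition state of the ethyl member and a synchronicity of 0.92 at the transition state of the (methoxycarbonyl)methyl member.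

Now leave the saddle point and compare the two sides of the drawn reaction. In rising order of the reaction energy in electronic energy between the separate, relaxed molecules of the two sides at ωB97M-V/def2-TZVP//B3LYP-D3(BJ)/def2-SVP in the gas phase: the (methoxycarbonyl)methyl member, -59.1 kcal/mol, and the phenyl member, -59.0 kcal/mol, about the same; the cyclopropyl member, -56.8 kcal/mol, and the ethyl member, -56.3 kcal/mol, about the same. Put that order beside the order of the barriers. Does the reaction energy go along with the barrier here?

Among the four members, in every pair that differs in both, the lower barrier in electronic energy above the separated molecules at ωB97M-V/def2-TZVP//B3LYP-D3(BJ)/def2-SVP in the gas phase goes with the lower reaction energy between the separate, relaxed molecules of the two sides.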